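On the left stands `COc1ccc(C[S@H+:3][Si-:8](C)C)cc1`. S3 carries a positive formal charge and three bonds: to H3, to Si8 and to a benzylic methylene, whose ring bears a methoxy group in the para position. Si8 carries a negative formal charge and two methyl groups, and it has no hydrogen. On the right stands `COc1ccc(C[S:3][SiH:8](C)C)cc1`. There both formal charges are gone: S3 has two bonds, to the methylene and to Si8, while Si8 has four, to S3, to the former H3 and to the two methyl groups. The ring and its methoxy group are drawn alike on both sides.

As drawn, from left to right, this step is a shift of a hydrogen from sulfur to silicon in the Lewis adduct of a silylene with a single thiol molecule, the second half of the insertion into the S-H bond, computed in the gas phase.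

Which bonds must change? S3 and Si8 are direct neighbours, and H3 passes from one to the other. As drawn, Si8-H3 forms and S3-H3 breaks.

How high is the saddle point that separates the two structures? The drawings alone leave that open, and the answer has to come from the calculation. In what comes next, unless something else is named, barriers are counted from the reactant at its lowest located minimum and given in electronic energy, in the gas phase, at ωB97M-V/def2-TZVP//B3LYP-D3(BJ)/def2-SVP. The hydrogen shift from S3 to Si8 faces a 15.1 kcal/mol barrier above the reactant at its lowest located minimum, in electronic energy at ωB97M-V/def2-TZVP//B3LYP-D3(BJ)/def2-SVP in the gas phase.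

Does this figure depend on the method used for the energy, with the structures held as they are? Keeping the structures of the saddle point and of the minima on both sides as B3LYP-D3(BJ)/def2-SVP gave them, the barrier in electronic energy above the reactant at its lowest located minimum in the gas phase is 12.5 kcal/mol at B3LYP-D3(BJ)/def2-SVP, 11.4 kcal/mol at PBE0-D3(BJ)/def2-TZVP, 13.6 kcal/mol at ωB97X-D/6-311+G(d,p), 13.5 kcal/mol at ωB97X-D/def2-SVP and 15.1 kcal/mol at ωB97M-V/def2-TZVP.

How large is each shift against the method that supplied the geometries? Going from B3LYP-D3(BJ)/def2-SVP to PBE0-D3(BJ)/def2-TZVP//B3LYP-D3(BJ)/def2-SVP, in electronic energy in the gas phase, lowers the barrier, counted from the reactant at its lowest located minimum, by 1.1 kcal/mol. Next, going from B3LYP-D3(BJ)/def2-SVP to ωB97X-D/6-311+G(d,p)//B3LYP-D3(BJ)/def2-SVP, in electronic energy in the gas phase, raises the barrier, counted from the reactant at its lowest located minimum, by 1.1 kcal/mol. Then, going from B3LYP-D3(BJ)/def2-SVP to ωB97X-D/def2-SVP//B3LYP-D3(BJ)/def2-SVP, in electronic energy in the gas phase, moves the barrier, counted from the reactant at its lowest located minimum, by 1.0 kcal/mol: the two values count as about the same.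

Where does the step lead once H3 sits on silicon and the formal charges have disappeared?

The shift comes with a -51.7 kcal/mol reaction energy between the minima at the two ends of the path, in electronic energy at B3LYP-D3(BJ)/def2-SVP in the gas phase.

The shift comes with a -54.4 kcal/mol reaction energy between the minima at the two ends of the path, in electronic energy at ωB97M-V/def2-TZVP//B3LYP-D3(BJ)/def2-SVP in the gas phase.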